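Take the ring of atoms in which the bonds change: in `COC(=O)[c:4]1[cH:3][cH:7]o[cH:2]1.c1coc([CH:9]=[O:6])n1>>COC(=O)[C:4]1=[CH:3][C@@H:7]2O[C@H:2]1[C@@H:9](c1ncco1)[O:6]2`, six reacting atoms form it at the saddle point, with C2, C4, C3 and C7 from the ring that carries the ester group and C9 and O6 from the aldehyde group. The step drawn here, read from left to right, is a hetero-Diels-Alder reaction of a diene with a heterodienophile. What has to change, read from the drawing alone? C2-C9 and C7-O6 form as new bonds. C9-O6 drops to a single bond, C4-C3 rises to a double bond, and C2-C4 and C3-C7 each drop to a single bond. The transition state is exo.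

Where do the structures come from? The saddle point and the minima on both sides were optimised at B3LYP-D3(BJ)/def2-SVP, and every other level named here is a single point on those geometries. What has to be known now is how high the barrier stands, and how far that number depends on the level. Energies are given in electronic energy at B3LYP-D3(BJ)/def2-SVP in the gas phase and a barrier is counted from the separated molecules, unless something else is named. The calculation gives a barrier of 23.4 kcal/mol in electronic energy above the separated molecules at B3LYP-D3(BJ)/def2-SVP in the gas phase. For the step as a whole, the optimised minima have a 7.5 kcal/mol reaction energy in electronic energy between the separate, relaxed molecules of the two sides at B3LYP-D3(BJ)/def2-SVP in the gas phase.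

What does B3LYP/def2-SVP make of these structures? There the step has a barrier of 30.1 kcal/mol in electronic energy above the separated molecules at B3LYP/def2-SVP//B3LYP-D3(BJ)/def2-SVP in the gas phase. Its two sides are separated by a 13.9 kcal/mol reaction energy in electronic energy between the separate, relaxed molecules of the two sides at B3LYP/def2-SVP//B3LYP-D3(BJ)/def2-SVP in the gas phase. And the dispersion term, what is its share? At B3LYP-D3(BJ)/def2-SVP, in electronic energy, the D3(BJ) dispersion term lowers the barrier, counted from the separated molecules, by 6.7 kcal/mol.

The basis set needs asking about as well, so what stands at B3LYP-D3(BJ)/def2-TZVP? On those geometries it yields a barrier of 26.9 kcal/mol in electronic energy above the separated molecules at B3LYP-D3(BJ)/def2-TZVP//B3LYP-D3(BJ)/def2-SVP in the gas phase. Its figure for the whole step is an 11.7 kcal/mol reaction energy in electronic energy between the separate, relaxed molecules of the two sides at B3LYP-D3(BJ)/def2-TZVP//B3LYP-D3(BJ)/def2-SVP in the gas phase. How large is the shift? Set against B3LYP-D3(BJ)/def2-SVP, B3LYP-D3(BJ)/def2-TZVP//B3LYP-D3(BJ)/def2-SVP raises the barrier, counted from the separated molecules, by 3.5 kcal/mol; both barriers are in electronic energy in the gas phase.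

Now a different name, M06-2X/6-31G(d): which values belong to it? The computed step has a barrier of 21.9 kcal/mol in electronic energy above the separated molecules at M06-2X/6-31G(d)//B3LYP-D3(BJ)/def2-SVP in the gas phase. Beside that stands a -0.2 kcal/mol reaction energy in electronic energy between the separate, relaxed molecules of the two sides at M06-2X/6-31G(d)//B3LYP-D3(BJ)/def2-SVP in the gas phase. Set against B3LYP-D3(BJ)/def2-SVP, M06-2X/6-31G(d)//B3LYP-D3(BJ)/def2-SVP lowers the barrier, counted from the separated molecules, by 1.5 kcal/mol; both barriers are in electronic energy in the gas phase.

What of M06-2X/def2-TZVP? Here we find a barrier of 25.5 kcal/mol in electronic energy above the separated molecules at M06-2X/def2-TZVP//B3LYP-D3(BJ)/def2-SVP in the gas phase. With it comes a 4.4 kcal/mol reaction energy in electronic energy between the separate, relaxed molecules of the two sides at M06-2X/def2-TZVP//B3LYP-D3(BJ)/def2-SVP in the gas phase. Set against B3LYP-D3(BJ)/def2-SVP, M06-2X/def2-TZVP//B3LYP-D3(BJ)/def2-SVP raises the barrier, counted from the separated molecules, by 2.1 kcal/mol; both barriers are in electronic energy in the gas phase.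

One level remains to be checked, ωB97M-V/def2-TZVP: what does it say? On the same geometries it puts forward a barrier of 23.7 kcal/mol in electronic energy above the separated molecules at ωB97M-V/def2-TZVP//B3LYP-D3(BJ)/def2-SVP in the gas phase. For the two sides it has a 2.0 kcal/mol reaction energy in electronic energy between the separate, relaxed molecules of the two sides at ωB97M-V/def2-TZVP//B3LYP-D3(BJ)/def2-SVP in the gas phase. Set against B3LYP-D3(BJ)/def2-SVP, ωB97M-V/def2-TZVP//B3LYP-D3(BJ)/def2-SVP moves the barrier, counted from the separated molecules, by 0.3 kcal/mol: the two values count as about the same; both barriers are in electronic energy in the gas phase.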